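Four bonds have to change in `CC[C@@:1]1(c2ncco2)[CH2:5][C:3](=O)[O:6]1>>CC[C:1](c1ncco1)=[O:6].O=[C:3]=[CH2:5]`. C5-C1 breaks. O6-C3 breaks. C5-C3 rises to a double bond, and C1-O6 rises to a double bond. No bond forms between two atoms that are unbonded in the reactant.

Where do these four bonds sit? The reactant `CC[C@@:1]1(c2ncco2)[CH2:5][C:3](=O)[O:6]1` is a four-membered lactone, its ring running from C1 to C5, on to C3, on to O6 and back to C1. Each of the four ring bonds is one of the four that change. C1 is a stereocentre with four different neighbours: the ethyl group, an oxazole ring joined through the carbon between that ring's nitrogen and oxygen, C5 and O6. C5 is a methylene group. C3 is the carbonyl carbon, and it carries an oxygen outside the ring.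

What comes out of the ring? C5-C1 and O6-C3 share no atom, so the ring divides into two pairs of atoms. The pair C1 and O6 leaves as the ketone `CC[C:1](=[O:6])c1ncco1`, with the ethyl group and the oxazole ring still on C1. The ring oxygen O6 is now the ketone oxygen. The pair C5 and C3 leaves as ketene, `[CH2:5]=[C:3]=O`, and the oxygen outside the ring stays on C3. Neither product has a stereocentre, and the oxazole ring and the ethyl group hold none of the changing bonds.

How many steps does this take? The calculation follows one step, with one saddle point between the lactone and the two products.

How high does that saddle point stand? No structure was relaxed in a solvent: each number there rests on single points at the gas-phase geometries and is set against the gas phase; energies are electronic, at B3LYP-D3(BJ)/def2-SVP, the barrier counted from the minimum at the reactant end of the path; 0.5 kcal/mol or less counts as about the same. The calculation assigns this cleavage a barrier of 48.3 kcal/mol in the gas phase.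

With the conductor-like model, acetonitrile raises the barrier by 0.1 kcal/mol; toluene raises it by 0.1 kcal/mol: both count as about the same as in the gas phase. With SMD, acetonitrile raises the barrier by 0.7 kcal/mol; toluene raises it by 0.6 kcal/mol. The two continuum models part most for acetonitrile: SMD gives a barrier 0.6 kcal/mol higher than the conductor-like model.

Charges are IAO charges. The labelled atoms are C1, C3, C5 and O6, the four atoms of the drawn ring, and at them C5-C1 and O6-C3 break and C5-C3 and C1-O6 rise to double bonds. The labelled atoms bear 0.17 e more charge, whatever its sign, at the transition state than at the reactant end of the path. In every 100 steps computed alike whose labelled atoms bear over 0.10 e more charge, signs aside, at the transition state, acetonitrile in the conductor-like model lowers the barrier in 64, raises it in 16 and leaves it about the same in 20: this step belongs to the 20 with about the same barrier; in SMD acetonitrile raises this step's barrier. On the same geometries the more reliable ωB97M-V/def2-TZVP gives this step a gas-phase barrier of 56.4 kcal/mol.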